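I start with what is drawn. The phenylthio member is `c1ccc(S[C:8]([CH:5]=[CH2:9])=[CH2:3])cc1.FC[CH:4]=[O:2]>>FC[C@@H:4]1[CH2:9][CH:5]=[C:8](Sc2ccccc2)[CH2:3][O:2]1`. The bromo member is `Br[C:8]([CH:5]=[CH2:9])=[CH2:3].FC[CH:4]=[O:2]>>FC[C@H:4]1[CH2:9][CH:5]=[C:8](Br)[CH2:3][O:2]1`. The aldehyde carbon C4 carries a fluoromethyl group, and O2 is its oxygen. The diene runs C3, C8, C5, C9. C8 carries the one group that varies: phenylthio in one member, bromo in the other. Two bonds form: C9-C4 and C3-O2. C5-C8 rises to a double bond. C4-O2, C3-C8 and C5-C9 each drop to a single bond. The product ring has six atoms.

Where does the change sit? C8 gains no new bond. It stands next to C3, the atom that bonds to O2. It also stands next to C5, and C9 lies one atom beyond.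

The forecaster reasoned that the diene supplies the electrons. Whatever raises the diene's filled frontier orbital should speed the reaction, and whatever pulls density out of the diene should slow it. The forecaster pictured the sulfur lone pair conjugating into the diene. That push should raise the filled orbital and narrow its distance to the aldehyde's empty orbital. The forecaster judged bromo a strong inductive withdrawer and a weak lone-pair donor. Bromo should drain density from the diene and widen that orbital distance. The forecaster expected the phenylthio member to have the lower barrier, and it guessed a figure for the gap between the two barriers.

Now the barriers: what follows is electronic energy at ωB97M-V/def2-TZVP on geometries from B3LYP-D3(BJ)/def2-SVP in the gas phase, with each barrier counted from the separated molecules, wherever nothing else is named. The blind forecast that the phenylthio member would have the lower barrier holds: the barrier in electronic energy above the separated molecules at ωB97M-V/def2-TZVP//B3LYP-D3(BJ)/def2-SVP in the gas phase for the phenylthio member, 21.9 kcal/mol, is lower than that for the bromo member, 23.3 kcal/mol. With the group on C8 as the one change, the barrier in electronic energy above the separated molecules at ωB97M-V/def2-TZVP//B3LYP-D3(BJ)/def2-SVP in the gas phase of the phenylthio member lies 1.4 kcal/mol below that of the bromo member. The blind forecast of 2.5 kcal/mol for the gap by which the phenylthio member would lie below the other, both barriers taken in electronic energy above the separated molecules at ωB97M-V/def2-TZVP//B3LYP-D3(BJ)/def2-SVP in the gas phase, came out 1.1 kcal/mol too large, which counts as a hit.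

Now I look at each transition state. I take the phenylthio one: endo, with six reacting atoms in its ring. I take the bromo one: endo, with six reacting atoms in its ring. C3-O2 closes beside the group on C8, and I ask about it now. C9-C4 closes at the other end of the diene, and I ask about it then. I also want the charges on C9, C3, C4 and O2, and how evenly the two bonds change. By bond order is meant the Wiberg bond order in the IAO basis, by charge the IAO charge, at B3LYP-D3(BJ)/def2-SVP. The two members are about the same in the mean share of their change in bond order that the two forming bonds have made, the charge on C9, the charge on C3, the charge on C4, the charge on O2 and the synchronicity, all at the transition state. The transition state is central in both members.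

Where does the step end? The reaction energy in electronic energy between the separate, relaxed molecules of the two sides at ωB97M-V/def2-TZVP//B3LYP-D3(BJ)/def2-SVP in the gas phase for the bromo member, -30.9 kcal/mol, and that for the phenylthio member, -30.9 kcal/mol, are about the same.

Last, I check how far the effect hangs on the method. The barrier in electronic energy above the separated molecules at B3LYP-D3(BJ)/def2-SVP in the gas phase for the bromo member, 17.0 kcal/mol, is higher than that for the phenylthio member, 14.4 kcal/mol.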